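`C[Si](C)(C)[C-:9]([CH:5]=[CH2:8])[N+:2](C)=[CH2:6]>>C[Si](C)(C)[C:9]1=[CH:5][CH2:8][CH2:6][N:2]1C`

`C[N+:2]([C-:9](c1ccc([N+](=O)[O-])cc1)[CH:5]=[CH2:8])=[CH2:6]>>C[N:2]1[C:9](c2ccc([N+](=O)[O-])cc2)=[CH:5][CH2:8][CH2:6]1`

The two reactions drawn here belong to one class: read from left to right, each is a 1,5-electrocyclisation of a C-vinyl azomethine ylide.

The trimethylsilyl member and the 4-nitrophenyl member share one reacting chain of five atoms: C6, N2, C9, C5 and C8. N2 bears a methyl group and a positive formal charge, and it is doubly bonded to the methylene end C6. C9 bears the negative formal charge and is bonded to N2 and C5. C5 is doubly bonded to the terminal methylene carbon C8, and these two atoms make up the vinyl group on C9. As drawn, each reaction joins the two ends of the chain: the C6-C8 bond forms, and no bond breaks. N2-C6 drops to a single bond, C5-C8 drops to a single bond, and C9-C5 rises to a double bond. The formal charges on N2 and C9 are absent from the drawn products. The one group that is changed stands on C9. In the trimethylsilyl member, C9 is bonded to the silicon atom of the trimethylsilyl group. In the 4-nitrophenyl member, C9 is bonded to a ring carbon of the 4-nitrophenyl group, with the nitro group para to that bond. C9 is neither end of the new bond; it lies next to N2 and C5, each of which is bonded to one end. The changed group stays on C9 in the product. Each product is a neutral five-membered ring of one nitrogen and four carbon atoms, with a methyl group on the nitrogen and one ring double bond.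

One set of geometries, from B3LYP-D3(BJ)/def2-SVP, serves both kinds of energy, and the harmonic frequencies come from there too; a barrier means, for both members, the height above the reactant at its lowest located minimum; two barriers that lie 1.0 kcal/mol or less apart count as too close to call; the barriers are told at B3LYP-D3(BJ)/def2-SVP, in the gas phase, all of them; a free energy here means 298.15 K and an ideal gas at 1 atm for every molecule.

In electronic energy the calculation gives 9.2 kcal/mol for the trimethylsilyl member and 11.5 kcal/mol for the 4-nitrophenyl member; the gap is 2.3 kcal/mol, and the lower barrier is the trimethylsilyl member's.

The trimethylsilyl member comes to a barrier of 8.6 kcal/mol in free energy, the 4-nitrophenyl member to one of 11.4 kcal/mol, a gap of 2.8 kcal/mol with the trimethylsilyl member as the lower.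

The barriers move by -0.6 kcal/mol for the trimethylsilyl member and by -0.1 kcal/mol for the 4-nitrophenyl member between electronic energy and free energy; the gap, the 4-nitrophenyl member's barrier less the trimethylsilyl member's, goes from +2.3 kcal/mol to +2.8 kcal/mol: a move of 0.5 kcal/mol.

Taking the counted pairs of the class together, 123 pairs of 79 reactions, the same change of the kind of energy moves a barrier by 0.3 kcal/mol in the median and a pair's gap by 0.3 kcal/mol, sizes without sign; eight of ten gaps move by 0.6 kcal/mol or less; counted over the 61 pairs whose gap is called in electronic energy: the same order in free energy in 58, the other order in none, too close to call in 3; the count holds this pair too.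

Turning to a further pair of the class, the gap in free energy is usually found within 0.6 kcal/mol of the gap in electronic energy; a barrier by itself moves by 0.3 kcal/mol in the median, no further than a gap (0.3 kcal/mol); none of these numbers says how accurate the harmonic treatment is.

This pair's gap moves by 0.5 kcal/mol, within the 0.6 kcal/mol that eight of ten keep; the trimethylsilyl member has the lower barrier in electronic energy and in free energy alike: the order holds.

How often such an estimate holds was counted on some computed cases of the class; for further cases it may hold less often.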